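One bond has to be made in `COC(=O)[C:8](/[CH:6]=[N:9]/c1ccccc1F)=[N+:3]=[N-:5]>>COC(=O)[c:8]1[cH:6][n:9](-c2ccccc2F)[n:5][n:3]1`, N9-N5, and the remaining changes in a Kekulé drawing concern three bonds that are present already: C6-C8, N9-C6 and C8-N3. As drawn, from left to right, this step is a ring closure of an alpha-diazoimine to a 1,2,3-triazole. The reactant is an open chain of five reacting atoms, joined in the sequence N9, C6, C8, N3, N5. C8 carries three groups: the diazo group through its double bond to N3, the methyl ester group through a carbon-carbon single bond, and C6 through a second carbon-carbon single bond. The diazo group ends in N5; as drawn, N3 bears a formal positive charge and N5 a formal negative charge, and the molecule as a whole is neutral. C6 bears one hydrogen and is doubly bonded to N9, the imine nitrogen. N9 carries an ortho-fluorophenyl ring, with the fluorine on the ring carbon next to the one bonded to N9. N9 and N5 are the two ends of the chain. The aryl ring and the methyl ester group stay attached to their atoms through the same bonds. No bond breaks: each atom of the chain keeps its neighbours. C6-C8 gains double-bond character, and N9-C6 and C8-N3 drop to single bonds in a Kekulé drawing of the product. N3-N5 is drawn as a double bond in the reactant and links the same two nitrogens in the product. The new N9-N5 bond closes a five-membered ring of C8, C6, N9, N5 and N3, with three adjacent nitrogens and no formal charges. In it N9 bears the ortho-fluorophenyl ring, C6 its hydrogen and C8 the methyl ester group, while N5 and N3 are bare ring nitrogens. The geometries come from B3LYP-D3(BJ)/def2-SVP; the barriers, electronic energies in the gas phase, count from the reactant at its lowest located minimum. The barrier of this step: 7.0 kcal/mol at B3LYP/def2-SVP; 6.3 kcal/mol at B3LYP-D3(BJ)/def2-SVP; the move, -0.7 kcal/mol. The 65 steps of its class computed alike show -0.6 kcal/mol in the median for that change, eight of ten between -1.0 kcal/mol and +0.2 kcal/mol: this step lies inside that span. Add the class's median to a barrier at B3LYP/def2-SVP: in eight of ten or more of these steps the sum lay within 0.8 kcal/mol of the barrier at B3LYP-D3(BJ)/def2-SVP; on a next step of the class allow for as much. On this step itself 7.0 kcal/mol with the median added gives 6.4 kcal/mol, 0.1 kcal/mol from the 6.3 kcal/mol at B3LYP-D3(BJ)/def2-SVP: within that allowance; without the median added the miss is 0.7 kcal/mol; this step is itself among the 65 steps counted.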